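`[H]/N=[C:5](\[C:9](N)=O)[NH:2][C:4](=O)N=C`

C4-C9 has to form, C9-C5 has to break and N2-C4 has to break in this reaction: `[H]/N=[C:5](\[C:9](N)=O)[NH:2][C:4](=O)N=C>>C=N[C:4](=O)[C:9](N)=O.N=[C:5]=[NH:2]`. Sorted by what happens to the bonds, this step stands with steps that start from one molecule, from two public data sets, recomputed at one level, in which likewise a carbon-carbon bond forms, a carbon-carbon bond breaks, a carbon-nitrogen bond breaks and a carbon-nitrogen single bond becomes a double bond. Of a structure only the changing bonds, and which of them have an atom in common, decide on membership; 10 non-hydrogen atoms is the largest member's size.

The reactant, `[H]/N=[C:5](/[NH:2][C:4](=O)N=C)[C:9](N)=O`, is a single open chain in which C9, C5, N2 and C4 are joined in that sequence. C9 is the carbonyl carbon of a primary amide group: it bears an oxygen by a double bond and an amino group. C5 is an amidine carbon, with C9 on one side, a single bond to N2 on the other, and a double bond to a nitrogen that carries one hydrogen. N2 carries one hydrogen of its own and links C5 to C4. C4 is a second carbonyl carbon, and its third substituent is a nitrogen held by a double bond to a methylene end.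

N2-C5 rises to a double bond in the same step. At the saddle point the reacting atoms C4, C9, C5 and N2 form a ring of four atoms. The one reactant gives two products. The new C4-C9 bond makes `C=N[C:4](=O)[C:9](N)=O`, in which two carbonyl carbons stand directly joined, C9 with its amino group and C4 with the nitrogen of the methylene end. The other product is the carbodiimide `N=[C:5]=[NH:2]`: C5 now bears two double bonds, one to N2 and one to the other nitrogen, and has no carbon neighbour.

Both barriers count from the minimum at the reactant end of the path, at B3LYP-D3(BJ)/def2-SVP, with geometries and harmonic frequencies of that level, as an ideal gas at 298.15 K and 1 atm; in this class one molecule passes through the saddle point. To reach a free energy of activation the electronic barrier is corrected for zero-point energy, for thermal enthalpy and, through minus the temperature times its change, for entropy. This step's barrier goes from 86.6 kcal/mol in electronic energy to 81.7 kcal/mol in free energy: by -4.9 kcal/mol. A lone molecule gives up neither its translation nor much of its rotation on the way up, so the entropy term stays small: -0.2 kcal/mol. -3.0 kcal/mol is the median correction over 151 of the class's steps, and -4.1 kcal/mol to -1.5 kcal/mol holds four in five of them; the step told here lies under that range. Taking 3.0 kcal/mol off the electronic barrier of each of these steps gave the one in free energy to within 1.5 kcal/mol in at least four cases in five: the margin to keep. For this step the median correction gives 83.6 kcal/mol, the computed barrier 81.7 kcal/mol: a gap of 1.9 kcal/mol, outside the margin.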